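Which groups sit on the reacting atoms of `C[N+:9](C)([O-:6])[CH2:4]/[CH:2]=[CH:1]/c1cccc(Cl)c1>>C[N:9](C)[O:6][C@H:1](c1cccc(Cl)c1)[CH:2]=[CH2:4]`?

The step drawn here, read from left to right, is a [2,3]-Meisenheimer rearrangement of an allylic amine oxide.

What stands on the nitrogen end of the reactant? N9 carries a formal positive charge and four substituents: two methyl groups, O6 and the methylene carbon C4. O6 is bonded to N9 alone and carries the formal negative charge, and the molecule as a whole is neutral.

What lies next to that methylene? C4 is bonded to C2, and C2 is joined by a double bond, drawn trans, to C1. C2 bears one hydrogen. C1 bears one hydrogen and the aryl group, a phenyl ring with chlorine at a meta position.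

Which atoms make up the reacting chain? O6, N9, C4, C2 and C1 form an unbranched run of five atoms, with O6 at one end and C1 at the other. The methyl groups and the aryl group are attached to this run and belong to no part of it.

Which bonds change? C1-O6 forms, joining the two ends of the run. C4-N9 breaks, so the methylene carbon is cut off from nitrogen. C2-C4 rises to a double bond, and C1-C2 drops to a single bond. The bond between nitrogen and oxygen stays, and both methyl groups stay on nitrogen.

What is new in the product? The new carbon-oxygen bond makes C1 a stereocentre, drawn as one enantiomer, bearing hydrogen, the aryl group, O6 and a vinyl group that ends in C4. Oxygen now links nitrogen to carbon, and the formal charges are gone.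

Counted from the reactant at its lowest located minimum; in this class one molecule passes through the saddle point; all at B3LYP-D3(BJ)/def2-SVP, geometries and harmonic frequencies too, as an ideal gas at 298.15 K and 1 atm. Added here are the changes in zero-point energy and thermal enthalpy and the entropy term, which is minus the temperature times the change in entropy. This reaction's barrier: 9.3 kcal/mol in electronic energy, 7.4 kcal/mol in free energy; the correction is -1.9 kcal/mol. One molecule keeps its translation and nearly all its rotation: the entropy term alone comes to -0.2 kcal/mol. In the 33 reactions counted for this class the median correction is -0.9 kcal/mol, four in five from -1.8 kcal/mol to -0.3 kcal/mol; here it lies under that range. A margin of 0.9 kcal/mol around the electronic barrier less 0.9 kcal/mol took in at least four in five of these reactions: keep it for a further reaction. For this reaction the median correction gives 8.4 kcal/mol, the computed barrier 7.4 kcal/mol: a gap of 1.0 kcal/mol, outside the margin. This step's electronic barrier is better taken from ωB97M-V/def2-TZVP, which on the same geometries gives 20.3 kcal/mol.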